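The bonds that have to be made and broken go by the atom labels in the reaction as drawn: `C1C[N+:1]([O-:7])=[CH:8]C1.FC(F)(F)[N:5]=[CH2:3]>>FC(F)(F)[N:5]1[O:7][N:1]2CCC[C@H:8]2[CH2:3]1`. As drawn, from left to right, this step is a 1,3-dipolar cycloaddition of a nitrone to an imine. This way round is one of two ways in which these two partners could add; calculation alone does not settle which way such partners take in an experiment. The nitrone `[O-:7][N+:1]1=[CH:8]CCC1` is a five-membered ring of four carbons and one nitrogen. N1 carries the formal positive charge and the oxygen O7 on it the formal negative charge, and C8 is the ring carbon doubly bonded to N1, with one hydrogen on it. The imine `[CH2:3]=[N:5]C(F)(F)F` has a methylene end at C3, doubly bonded to N5, and N5 bears the trifluoromethyl group. Two bonds form: C8-C3 joins the ring carbon of the nitrone to the methylene end, and O7-N5 joins the oxygen of the nitrone to the imine nitrogen. C8-N1 drops to a single bond, and C3-N5 drops to a single bond. The product `FC(F)(F)[N:5]1[CH2:3][C@@H:8]2CCC[N:1]2[O:7]1` has a second five-membered ring, made of N5, O7, N1, C8 and C3, fused to the first ring at the C8-N1 bond. It carries no formal charges. C8 now bears four different substituents: hydrogen, N1, C3 and a ring methylene. The level is B3LYP-D3(BJ)/def2-SVP throughout, and the kind of energy is electronic; barriers are heights above the separated molecules; a solvent model enters by single points alone, on the geometries optimised in the gas phase. This step has a barrier of 7.9 kcal/mol in the gas phase and one of 7.8 kcal/mol in a conductor-like polarizable continuum model of toluene; that makes a shift of -0.1 kcal/mol. In the class as counted, 63 steps, the median of the shifts is +1.9 kcal/mol, and +1.2 kcal/mol to +2.5 kcal/mol is the span of eight in ten; this step, itself not counted, lies below that span; like most steps that carry a note of their own, this step was left out of the count. With a further step of the class in view, add 1.9 kcal/mol to its barrier in the gas phase to estimate the one in the conductor-like model of toluene, the margin being 0.7 kcal/mol, the span's greatest distance from the median; that margin is on the change of medium alone. With this step's own numbers the rule reads 7.9 kcal/mol plus 1.9 kcal/mol, or 9.8 kcal/mol, beside 7.8 kcal/mol computed in the conductor-like model of toluene, so that 2.0 kcal/mol lies between the two, outside the margin; without the 1.9 kcal/mol of the rule the gap is 0.1 kcal/mol, the smaller of the two: here the 1.9 kcal/mol takes the estimate further off.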